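How much does an aryl shift from oxygen to nitrogen care about the group on the carbon between them? Take `C/[N:2]=[C:7](/[O:5][c:6]1ccccc1)c1cc(F)cc(F)c1`, the 3,5-difluorophenyl member, which ends as `C[N:2]([C:7](=[O:5])c1cc(F)cc(F)c1)[c:6]1ccccc1`, and `C/[N:2]=[C:7](\CC#N)[O:5][c:6]1ccccc1`, the cyanomethyl member, which ends as `C[N:2]([C:7](=[O:5])CC#N)[c:6]1ccccc1`. Both start with a phenyl ring held through C6 on O5, and with O5 and N2 both attached to C7. The drawings give the step: C6-N2 forms, C6-O5 breaks, O5-C7 rises to a double bond and C7-N2 drops to a single bond.

The one change is the group on C7. In one member that group is an aromatic ring with two fluorines; in the other it is a methylene end carrying a cyano group. Everything else is shared: the methyl group on N2 and the phenyl ring on O5. C7 keeps all its neighbours during the step, though its bonds to them change order. Its direct neighbours, N2 and O5, are the atoms that take up and give up the travelling ring. The travelling carbon C6 has no direct bond to C7 on either side of the reaction.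

Two things are open. Does swapping a group in that position move the barrier? And does it alter what the two bonds to C6 are doing at the transition state?

Start with the barrier. Here, what follows is electronic energy at ωB97M-V/def2-TZVP on geometries from B3LYP-D3(BJ)/def2-SVP in the gas phase wherever nothing else is named, with each barrier counted from the reactant at its lowest located minimum. From the cyanomethyl member to the 3,5-difluorophenyl member the barrier in electronic energy above the reactant at its lowest located minimum at ωB97M-V/def2-TZVP//B3LYP-D3(BJ)/def2-SVP in the gas phase goes down by 2.7 kcal/mol, from 43.9 kcal/mol to 41.2 kcal/mol.

Now to the transition states, where the bond orders are of Wiberg's kind, in the IAO basis, at B3LYP-D3(BJ)/def2-SVP. Take C6-N2, the new bond on the nitrogen next to C7: how far has it come in each member? Then C6-O5, the old bond on the oxygen next to C7: how far has it gone? The two members are about the same in the mean share of their change in bond order that the two forming and breaking bonds have made, the share of its change in bond order that C6-N2 has made and the share of its change in bond order that C6-O5 has made, all at the transition state.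

How evenly do the bonds change across the step? The synchronicity at the transition state of the 3,5-difluorophenyl member, 0.91, is smaller than that at the transition state of the cyanomethyl member, 0.98. And where on the path does the saddle point stand? In the calculation, the transition state is central in both members.

Where does the step end? Each member finishes with a carbonyl at C7 and with methyl and phenyl on N2. The reaction energy in electronic energy between the separate, relaxed molecules of the two sides at ωB97M-V/def2-TZVP//B3LYP-D3(BJ)/def2-SVP in the gas phase for the cyanomethyl member, -21.1 kcal/mol, and that for the 3,5-difluorophenyl member, -20.5 kcal/mol, are about the same.

Back at the barrier, the barrier in electronic energy above the reactant at its lowest located minimum at B3LYP-D3(BJ)/def2-SVP in the gas phase for the cyanomethyl member, 42.5 kcal/mol, is higher than that for the 3,5-difluorophenyl member, 40.3 kcal/mol.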